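How high is the barrier when one ring of a biaryl swings past the other? I start with the drawings and keep the labels in front of me. Here is `N(c1[cH:6][c:2](-[c:7]2[c:8](ccc[cH:3]2)O)[c:4](cc1)[NH2:1])S(c1ccc(cc1)C)(=O)=O`, molecule A. Here is `c1([cH:18][c:10]([c:9](c(c1)CN1CCC(N)CC1)[OH:16])-[c:14]1[cH:15]c(CC=C)cc[c:13]1[O:12]C)CC=C`, molecule B. Each shows a biaryl-type turn through the plane. In both, a single bond joins a pair of benzene rings, and no bridge ties those rings together. Nothing bonds or breaks here, and I follow one turning bond in each drawing. Both energies and geometries were computed with the neural network potential OrbMol v2. I compare the moving parts first. Each ring brings one group and one hydrogen to the axis, and both molecules have a ring with a hydroxy group there. The difference at the axis sits on the other ring, where a nitrogen stands in molecule A and an oxygen stands in molecule B.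

I take molecule A first and name its neighbours. Around C2-C7 of molecule A, C6 bears a hydrogen, C4 bears an amino group, C3 bears a hydrogen and C8 bears a hydroxy group. Next I turn the rings until the edges meet. In the flat form of molecule A C4 lines up with C3, and C6 with C8. That puts the amino group against the hydrogen on C3, and I check that edge. Where C4 of molecule A passes C3, H1···H3 closes to 1.80 Å at the transition state. The twist of one ring against the other of molecule A moves from about 55° through 8° in the transition state to about 65°.

Now I do the same for molecule B. Of the four atoms beside the axis of molecule B, C13 bears a methoxy group, C15 bears a hydrogen, C9 bears a hydroxy group and C18 bears a hydrogen. At the saddle point C13 of molecule B faces C18 and C15 faces C9. Each edge now sets a ring hydrogen against an oxygen, from the methoxy group on one side and the hydroxy group on the other. At the transition state, where C13 of molecule B meets C18, O12···H18 is down to 1.94 Å. On the edge where C15 of molecule B faces C9, the closest contact at the saddle point is H15···O16 at 1.92 Å. I follow the turn itself. The twist about C14-C10 of molecule B moves from about 55° through 1° at the saddle point to about 55°. At the saddle point the torsion angle C13-C14-C10-C9 of molecule B comes to 178°. I look at the frame around the axis as well. C14-C10 of molecule B reads 1.51 Å in the transition state, against 1.49 Å at the start and 1.49 Å at the end. The angle C14-C10-C18 of molecule B is 121° at all three points.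

The geometry is in hand, and I turn to the energies. The zero is the starting minimum, with gas-phase electronic energy. I write down a climb of 13.3 kcal/mol to the saddle point for molecule A and a barrier of 8.2 kcal/mol for molecule B. Each barrier comes from one starting conformer only. I look at the ends next. The end of molecule A lies at 0.4 kcal/mol against the start, which counts as level. The end minus the start of molecule B is 0.1 kcal/mol, too little to call one the lower. I set the barriers side by side. Molecule A has the higher barrier, 5.1 kcal/mol above that of molecule B. I look at the rest of each drawing before I read that gap. Molecule A carries a methylbenzenesulfonyl group on the nitrogen of its sulfonamide, and molecule B carries allyl groups and a piperidine ring with an amino group. The molecules differ in more than the groups beside the axis. I think about the route over the top too. Each molecule has a single located transition state here, and others may exist. Last, I note where the energies come from. The potential was fitted to ωB97M-V in def2-TZVPD.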